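Which bonds have to be made and which broken between the labelled atoms of `c1ccc([N-:6][N+:8]#[CH:1])cc1.COC[C:4]#[CH:2]>>COC[c:4]1[n:6](-c2ccccc2)[n:8][cH:1][cH:2]1`?

The step drawn here, read from left to right, is a 1,3-dipolar cycloaddition of a nitrile imine to an alkyne.

Two bonds form, C1-C2 and N6-C4, and the drawing marks none as broken. C1-N8 and C2-C4 are triple bonds on the left and ring bonds on the right.

What are the two molecules that meet? The first, `[CH:1]#[N+:8][N-:6]c1ccccc1`, is a chain of three atoms: C1 carries one hydrogen and a triple bond to N8, N8 bears the formal positive charge, and N6 bears the formal negative charge and the phenyl group. The second, `[CH:2]#[C:4]COC`, is a terminal alkyne, with its hydrogen on C2 and a methoxymethyl group on C4.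

Where do the substituents stand in the product? In `COC[c:4]1[cH:2][cH:1][n:8][n:6]1-c1ccccc1`, a pyrazole, the five ring atoms run N6, N8, C1, C2, C4. The phenyl group on N6 and the methoxymethyl group on C4 stand on neighbouring ring atoms, and neither ring nitrogen carries a formal charge.

Nothing was optimised in a solvent model: the gas-phase geometries are kept, and the energy in such a model is computed on them as they are; the barriers told here are electronic energies, all at B3LYP-D3(BJ)/def2-SVP; a barrier is counted from the separated molecules.

The barrier of this step is 2.9 kcal/mol in the gas phase, 3.7 kcal/mol in a conductor-like polarizable continuum model of toluene, a shift of +0.8 kcal/mol with the change of medium.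

Among the steps counted for the class, 341 in all, eight of ten shifts lie from +0.8 kcal/mol to +1.7 kcal/mol, around a median of +1.2 kcal/mol; this step, itself counted, lies at the lower edge of that span.

Turning to a further step of this class, add 1.2 kcal/mol to the value in the gas phase, and the result estimates that step's barrier in the conductor-like model of toluene; the margin on that is 0.5 kcal/mol, the farthest that the span runs from its median; such a margin leaves the continuum model's own error aside.

This step's barrier by the rule is 2.9 kcal/mol plus 1.2 kcal/mol, which is 4.1 kcal/mol; computed in the conductor-like model of toluene, the barrier is 3.7 kcal/mol; the two lie 0.4 kcal/mol apart, inside the margin; without the 1.2 kcal/mol of the rule the gap is 0.8 kcal/mol.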